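The forecaster could see the structures, the bonds that change, the level and the medium; it could see no number of the calculation. The reaction as drawn is `[CH:3]#[N+:9][CH2-:8].CC(C)O[C:2]1=[CH:6]CCC1>>CC(C)O[C@:2]12CCC[C@H:6]1[CH2:8][N:9]=[CH:3]2`.

The step drawn here, read from left to right, is a 1,3-dipolar cycloaddition of a nitrile ylide to an alkene.

Partner A is `[CH:3]#[N+:9][CH2-:8]`, which bears C3, C8 and N9, and partner B is `CC(C)O[C:2]1=[CH:6]CCC1`, which bears C2 and C6. Partner A is a chain of three atoms, with C3 and C8 joined through N9. N9 carries a formal plus charge and C8 a formal minus charge. C3 bears one hydrogen and C8 bears two. Partner B is a ring of five carbons with an isopropoxy group on C2 and a double bond between C2 and C6. C6 bears one hydrogen and C2 bears none. Two bonds form: C3-C2 and C8-C6. The drawn product has a double bond between N9 and C3, a single bond between N9 and C8, and a single bond between C2 and C6.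

What would the forecaster make of these atoms? The forecaster pictured C8 as the end that carries the negative charge and, probably mistakenly, C3 as the electron-poor end; in a simple nitrile ylide that carbon is usually the nucleophilic end. It reasoned that the oxygen on C2 would push electron density onto C6. The forecaster judged both partners to be donors, so that their orbitals would match poorly.

Where should the new bonds stand at the transition state? The forecaster expected C3-C2 to be the shorter of the two, and it expected C8-C6 to stay long. It expected the substitution at C2 to stretch C3-C2 somewhat.

How high should the barrier be? The forecaster reasoned that a nitrile ylide should be a reactive dipole. It argued that the donor mismatch and a new bond at a fully substituted carbon should add to the cost.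

And what should the transition state look like? The forecaster reasoned that two new sigma bonds and a new ring should make the step strongly exothermic, and that the transition state should therefore be early. Both new bonds should still be long there.

What does it cost to bring the two partners to the saddle point? Unless something else is named, an energy here is an electronic energy at ωB97M-V/def2-TZVP on geometries from B3LYP-D3(BJ)/def2-SVP in the gas phase and a barrier is counted from the separated molecules. Each partner changes shape on the way: the electronic distortion energy of partner A at B3LYP-D3(BJ)/def2-SVP in the gas phase, 14.8 kcal/mol, is larger than that of partner B, 7.3 kcal/mol. With the pair in place, the 14.8 kcal/mol of electronic energy to distort partner A, the 7.3 kcal/mol of electronic energy to distort partner B and the electronic interaction energy of -12.6 kcal/mol between them add up to the barrier of 9.5 kcal/mol in electronic energy above the separated molecules at B3LYP-D3(BJ)/def2-SVP in the gas phase.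

How high is the barrier for the step? The calculation arrives at a barrier that comes to 12.5 kcal/mol in electronic energy above the separated molecules at ωB97M-V/def2-TZVP//B3LYP-D3(BJ)/def2-SVP in the gas phase. The blind forecast of 13.0 kcal/mol for the barrier in electronic energy above the separated molecules at ωB97M-V/def2-TZVP//B3LYP-D3(BJ)/def2-SVP in the gas phase was 0.5 kcal/mol too high, which counts as a hit.

And how do the two sides of the step compare? For the whole step the calculation finds a -72.6 kcal/mol reaction energy in electronic energy between the separate, relaxed molecules of the two sides at ωB97M-V/def2-TZVP//B3LYP-D3(BJ)/def2-SVP in the gas phase.

How long are the new bonds at the saddle point? The optimised structure has C3-C2 measuring 2.47 Å at the transition state. The forecast of 2.25 Å for C3-C2 was 0.22 Å too short. The other new bond comes out with C8-C6 measuring 2.37 Å. The forecast of 2.55 Å for C8-C6 was 0.18 Å too long. Side by side, C3-C2 at the transition state, 2.47 Å, is longer than C8-C6, 2.37 Å. The product has C3-C2 measuring 1.52 Å at the product end of the path and C8-C6 measuring 1.55 Å.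

Which pair of frontier orbitals lies closer in energy? The gap from the HOMO of partner B to the LUMO of partner A at B3LYP-D3(BJ)/def2-SVP, 5.2 eV, is smaller than the gap from the HOMO of partner A to the LUMO of partner B at B3LYP-D3(BJ)/def2-SVP, 6.9 eV.

Does the path hold more than one stage? The path has a single stage.

How far have the bonds come at the saddle point? By bond order is meant the Wiberg bond order in the IAO basis, by charge the IAO charge, at B3LYP-D3(BJ)/def2-SVP. The structure there has a C3-C2 bond order of 0.23 at the transition state and a C8-C6 bond order of 0.28. Two bonds already present in the partners carry a C2-C6 bond order of 1.51 and an N9-C8 bond order of 1.44. In terms of progress, C3-C2 has covered 23% of the way to its product bond order, and C8-C6 has covered 28% of the way to its product bond order. C8-C6 and C3-C2 are about equally far along at the transition state, with a synchronicity of 0.90 at the transition state. The two forming bonds have made 26% of their change in bond order on average at the transition state. The blind forecast that the transition state would be early holds: the transition state is early.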